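Let me put the step on the board for you: `C/[CH:9]=[C:7](/C)[C:3](N)=[C:8](N)N>>C[CH:9]1[C:8](N)(N)[C:3](N)=[C:7]1C`.

What did the forecaster think on seeing these structures? It thought of a conjugated diene closing its two ends into a cyclobutene.

Read the drawing with me. The reactant has a chain of four carbons, C9, C7, C3 and C8, with a double bond between C7 and C9 and another between C3 and C8. C8 carries two amino groups, C3 carries one, and C7 and C9 each carry a methyl group. What must change? C8-C9 forms. C3-C7 rises to a double bond. C3-C8 drops to a single bond, and C7-C9 drops to a single bond. The ring that results has four carbons, and no bond breaks.

What would the substituents do to the climb? The forecaster reasoned that the two amino groups on C8 would polarize the pi system. It argued that the closure would then take on some zwitterionic character and become easier. It also thought that the amino groups next to the methyl on C7 would force the reactant out of plane. That twist should lift the energy of the open form and ease the closure further. Pulling the other way, the product would give up the extended conjugation of the open chain, and the new four-membered ring should cost energy as well. The forecaster concluded that the step would be uphill. It inferred that the transition state should look like the product more than the open diene, which would make it late. It also guessed a value for the barrier by weighing these effects against each other, and it guessed a length for C8-C9 at the transition state.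

Now we turn to the calculation. What follows is electronic energy at ωB97M-V/def2-TZVP on geometries from B3LYP-D3(BJ)/def2-SVP in the gas phase wherever nothing else is named, with each barrier counted from the minimum at the reactant end of the path. How high is the climb, then? Keeping the structures of the saddle point and of the minima on both sides as B3LYP-D3(BJ)/def2-SVP gave them, the barrier in electronic energy above the minimum at the reactant end of the path in the gas phase is 40.1 kcal/mol at B3LYP-D3(BJ)/def2-SVP, 43.7 kcal/mol at M06-2X/def2-TZVP and 42.0 kcal/mol at ωB97M-V/def2-TZVP. For the height of that climb, the blind forecast of 37.0 kcal/mol for the barrier in electronic energy above the minimum at the reactant end of the path at ωB97M-V/def2-TZVP//B3LYP-D3(BJ)/def2-SVP in the gas phase lies 5.0 kcal/mol under the calculated value. What separates the two ends of the path? The calculation has a reaction energy in electronic energy between the minima at the two ends of the path at ωB97M-V/def2-TZVP//B3LYP-D3(BJ)/def2-SVP in the gas phase that comes to 4.5 kcal/mol. And how does the path run? Along the path the bonds change in one stage.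

Take the new bond next. The path ends on C8-C9 measuring 1.59 Å at the product end of the path. Back up the path, the optimised structure has C8-C9 measuring 2.25 Å at the transition state. The forecast of 2.10 Å for C8-C9 is 0.15 Å shorter than the calculated value and counts as a hit.

Now for the bonds themselves: charges are IAO charges and bond orders are Wiberg bond orders in the IAO basis, at B3LYP-D3(BJ)/def2-SVP. In the computed structure you find a bond order of 0.43 for C8-C9 at the transition state, and C8-C9 has made 44% of its change in bond order. Around the old chain, the calculation shows a bond order of 1.14 for C3-C8, a bond order of 1.49 for C3-C7 and a bond order of 1.29 for C7-C9. On where the saddle point sits along the path, the blind forecast that the transition state would be late does not hold: the saddle point is central.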